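`COC(OC)/C(C)=[C:3]1/[CH2:6][C:2](=O)[O:1]1`

Two hydrogens on C6, an exocyclic carbonyl oxygen on C2 and an exocyclic carbon-carbon double bond on C3 are the groups at the reacting atoms of `COC(OC)/C(C)=[C:3]1/[CH2:6][C:2](=O)[O:1]1>>COC(OC)C(C)=[C:3]=[O:1].O=[C:2]=[CH2:6]`. The step drawn here, read from left to right, is a [2+2] cycloreversion of a 4-alkylidene beta-lactone to two ketenes. The reactant is a four-membered lactone whose ring runs from O1 through C2, C6 and C3 back to O1. C2 is the carbonyl carbon of the lactone, C6 is a methylene carbon between C2 and C3, and O1 is the ring oxygen between C2 and C3. The alkene partner of C3 carries a methyl group and a dimethoxymethyl group, a carbon with one hydrogen and two methoxy groups. Two ring bonds break, C6-C3 and C2-O1. O1-C3 rises to a double bond, and C3 becomes the carbonyl carbon of the ketene that carries the methyl and dimethoxymethyl groups. C6-C2 rises to a double bond, and C2 becomes the carbonyl carbon of the unsubstituted ketene, whose methylene end is C6. As its zero a barrier has the reactant at its lowest located minimum; no structure was relaxed in a solvent model: each such model acts on the gas-phase geometries as they are; all barriers rest on electronic energies from B3LYP-D3(BJ)/def2-SVP. In the gas phase this step's barrier is 51.5 kcal/mol; in a conductor-like polarizable continuum model of acetonitrile it is 45.1 kcal/mol: the change of medium shifts the barrier by -6.4 kcal/mol. Among the steps counted for the class, 55 in all, eight of ten shifts lie from -7.1 kcal/mol to -2.9 kcal/mol, around a median of -4.7 kcal/mol; this step belongs to those counted and lies within that span. If a further step of this class is in question, the barrier in the conductor-like model of acetonitrile is estimated as the one in the gas phase less 4.7 kcal/mol, plus or minus 2.4 kcal/mol, the farthest that the span runs from its median; the margin tells how well the one medium's barrier can stand in for the other's, nothing on the continuum model's accuracy; more than half of the median shift is margin here (2.4 kcal/mol of 4.7 kcal/mol): the direction carries to a further step, the size much less so. On the present step 51.5 kcal/mol less 4.7 kcal/mol comes out at 46.8 kcal/mol; computed in the conductor-like model of acetonitrile, the barrier is 45.1 kcal/mol; the two lie 1.7 kcal/mol apart, inside the margin; the barrier in the gas phase, left as it is, lies 6.4 kcal/mol from the value computed in the conductor-like model of acetonitrile.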